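How far have the two new bonds come by the time this step reaches its transition state? The reaction as drawn is `CS(=O)(=O)[N:5]=[N+:4]=[N-:6].O=C1OC[CH:8]=[CH:1]1>>CS(=O)(=O)[N:5]1[N:4]=[N:6][C@@H:8]2COC(=O)[C@H:1]12`. As drawn, from left to right, this step is a 1,3-dipolar cycloaddition of an azide to an alkene. Partner A is `CS(=O)(=O)[N:5]=[N+:4]=[N-:6]`, which bears N4, N5 and N6, and partner B is `O=C1[CH:1]=[CH:8]CO1`, which bears C1 and C8.

What do the structures demand? Two bonds form, N5-C1 and N6-C8, and they close a ring of five atoms. C1-C8 and N5-N4 each drop to a single bond, while N4-N6 is drawn double on both sides. N5 carries the methylsulfonyl group. C1 stands next to the carbonyl carbon of partner B, and C8 stands next to the methylene group that bears the ring oxygen.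

Does the path stop at an intermediate on its way to that ring? The path runs in one stage. The next thing to establish is the geometry at the saddle point: how long are the new bonds there? The optimised structure has 2.09 Å for N5-C1 and 2.07 Å for N6-C8 at the transition state. For comparison, the product has an N5-C1 distance of 1.46 Å at the product end of the path and an N6-C8 distance of 1.49 Å.

Distance is one measure of progress, and bonding is a second. For the second, by bond order is meant the Wiberg bond order in the IAO basis, by charge the IAO charge, at B3LYP-D3(BJ)/def2-SVP. N5-C1 has made 37% of its change in bond order at the transition state, and N6-C8 has made 43% of its change in bond order. On average the two forming bonds stand at 40% of their change in bond order, and the transition state is early.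

What has happened meanwhile to the bonds within the partners? The saddle point carries an N5-N4 bond order of 1.40 at the transition state, a C1-C8 bond order of 1.44 and an N4-N6 bond order of 2.09.

Which partner gives electrons to the other? The gap from the HOMO of partner A to the LUMO of partner B at B3LYP-D3(BJ)/def2-SVP, 6.7 eV, is larger than the gap from the HOMO of partner B to the LUMO of partner A at B3LYP-D3(BJ)/def2-SVP, 5.5 eV. Partner B has given up 0.04 e of charge at the transition state, and partner A has taken up 0.04 e of charge at the transition state.

That leaves the energy: how high is the climb, and where does the step end? The level is PBE0-D3(BJ)/def2-TZVP//B3LYP-D3(BJ)/def2-SVP in the gas phase, the energies are given in electronic energy and a barrier is counted from the complex of the two partners, unless something else is named. The calculation gives a barrier of 25.3 kcal/mol above the complex of the two partners, in electronic energy at PBE0-D3(BJ)/def2-TZVP//B3LYP-D3(BJ)/def2-SVP in the gas phase. The step ends with a reaction energy of -16.1 kcal/mol between the minima at the two ends of the path, in electronic energy at PBE0-D3(BJ)/def2-TZVP//B3LYP-D3(BJ)/def2-SVP in the gas phase.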